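I begin with what the forecaster had in front of it. It had the structures, the bonds that change, the level, the medium and the question. It had no number from the calculation: no energy, no length, no bond order. So I start from the same drawing.

`C[C:2](=O)[C@@:6]1(C2CCCC2)[CH:3]=[CH:5][CH:4]=[CH:8]1>>C[C:2](=O)[C@@H:3]1[C:6](C2CCCC2)=[CH:8][CH:4]=[CH:5]1`

The step drawn here, read from left to right, is a [1,5]-sigmatropic shift of an acyl group around a cyclopentadiene ring.

I read the left side. The five-membered ring has one saturated carbon, C6. That carbon carries the acetyl group through C2, and it also carries a cyclopentyl group. Its ring neighbours are C3 and C8. Now the right side. C3 bears the acetyl group and keeps its hydrogen. C6 keeps the cyclopentyl group and now stands in a ring double bond. So C2-C6 breaks and C2-C3 forms. In the drawing, C6-C8 and C5-C4 rise to double bonds. C3-C5 and C4-C8 drop to single bonds.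

Now the forecast. The forecaster reasoned that the carbonyl carbon could carry partial bonds to both ring carbons. It expected the acetyl group to migrate easily for that reason. The forecaster thought that two substituents on one ring carbon would destabilise the reactant. It reasoned that moving the acetyl group away should make the step exothermic. The forecaster expected both effects to bring the barrier down. The forecaster reasoned that a downhill step should reach its transition state before the midpoint. It expected C2-C6 to be stretched yet still comparatively short. It expected the forming C2-C3 bond to be the longer of the two. The forecaster concluded that the transition state would be early.

I turn to the calculation and take the shape of the path.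

The path has a single stage. The saddle point carries a single imaginary frequency of 500i cm-1. Of the stretching of the two forming and breaking bonds in the imaginary mode, C2-C3 makes up 54%.

I take the breaking bond now. The calculation starts from a C2-C6 distance of 1.56 Å at the reactant end of the path. The optimised saddle point has a C2-C6 distance of 1.92 Å at the transition state. The forecast of 2.05 Å for C2-C6 came out 0.13 Å too long, which counts as a hit.

The new bond is my next stop. It settles at a C2-C3 distance of 1.54 Å at the product end of the path. On the way there, the optimised structure has a C2-C3 distance of 1.92 Å at the transition state. The forecast of 2.20 Å for C2-C3 came out 0.28 Å too long. Side by side, C2-C3 at the transition state, 1.92 Å, and C2-C6, 1.92 Å, are about the same.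

Lengths alone leave me short of a scale. For how far each bond has come, charges are IAO charges and bond orders are Wiberg bond orders in the IAO basis, at B3LYP-D3(BJ)/def2-SVP. The two partial bonds show a bond order of 0.42 for C2-C3 at the transition state and a bond order of 0.42 for C2-C6. Around the ring I read a bond order of 1.31 for C6-C8 and a bond order of 1.42 for C5-C4. The other pair in the ring has a bond order of 1.35 for C3-C5 and a bond order of 1.44 for C4-C8.

I look at the charges on the three carbons at the centre of the shift. For the migrating carbon I set C2 with a charge of 0.39 e at the reactant end of the path beside C2 with a charge of 0.40 e at the transition state. For the carbon it leaves I set C6 with a charge of -0.02 e at the reactant end of the path beside C6 with a charge of 0.00 e at the transition state. For the carbon it reaches I set C3 with a charge of -0.15 e at the reactant end of the path beside C3 with a charge of -0.15 e at the transition state.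

Now I place the transition state on the path. C2-C3 has made 44% of its change in bond order. Likewise, C2-C6 has made 55% of its change in bond order. The two forming and breaking bonds have made 49% of their change in bond order on average. The calculation also gives a synchronicity of 0.89 at the transition state. The blind forecast that the transition state would be early does not hold: the transition state is central.

The energies remain, and I fix their terms now: the level is B3LYP-D3(BJ)/def2-TZVP//B3LYP-D3(BJ)/def2-SVP in the gas phase and the energies are given in free energy (low modes after Grimme, 1 atm), unless something else is named; a barrier is counted from the reactant at its lowest located minimum. I take the overall balance of the step. The calculation assigns it a -3.8 kcal/mol reaction energy in free energy (low modes after Grimme, 1 atm) between the separate, relaxed molecules of the two sides at B3LYP-D3(BJ)/def2-TZVP//B3LYP-D3(BJ)/def2-SVP in the gas phase.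

The height of the step is my last question. In the calculation the climb comes out as an 18.7 kcal/mol barrier in free energy (low modes after Grimme, 1 atm) above the reactant at its lowest located minimum at B3LYP-D3(BJ)/def2-TZVP//B3LYP-D3(BJ)/def2-SVP in the gas phase. The blind forecast of 19.0 kcal/mol for the barrier in free energy (low modes after Grimme, 1 atm) above the reactant at its lowest located minimum at B3LYP-D3(BJ)/def2-TZVP//B3LYP-D3(BJ)/def2-SVP in the gas phase came out 0.3 kcal/mol too high, which counts as a hit.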